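Bonds to make in `[CH:3]#[N+:2][CH2-:1].CO[C:4](C)=[CH2:6]>>CO[C@@:4]1(C)[CH2:1][N:2]=[CH:3][CH2:6]1`: C3-C6 and C1-C4 are new, and C6-C4 drops to a single bond.

The step drawn here, read from left to right, is a 1,3-dipolar cycloaddition of a nitrile ylide to an alkene.

On the left, `[CH:3]#[N+:2][CH2-:1]` is the ylide: C3 carries one hydrogen and a triple bond to the formally positive N2, and C1 is a methylene with the formal negative charge. Its partner `[CH2:6]=[C:4](C)OC` is the alkene, with C6 as a bare methylene end and C4 carrying a methoxy group and a methyl group. On the right stands one neutral molecule, `CO[C@:4]1(C)[CH2:6][CH:3]=[N:2][CH2:1]1`, a five-membered ring with one nitrogen. The carbon-nitrogen triple bond of the ylide has become a ring double bond, and both formal charges are gone. C4 is now a ring carbon with four different groups, drawn as one configuration.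

The geometries, the harmonic frequencies and the energies all come from one level, B3LYP-D3(BJ)/def2-SVP in the gas phase; both reaction energies are differences between the separate, relaxed molecules of the two sides, product side less reactant side; the class is one in which two molecules become one; each species counts as an ideal gas at 1 atm, 298.15 K. In electronic energy the reaction energy is -63.6 kcal/mol, in free energy -44.5 kcal/mol: this step's correction comes to +19.1 kcal/mol. Two molecules end as one, so free motion has turned into vibration: the entropy term alone comes to +14.9 kcal/mol; the remaining +4.2 kcal/mol of the correction comes from zero-point energy and thermal enthalpy. Over all 22,021 computed steps in which two molecules become one, whatever their class, none larger than 28 non-hydrogen atoms, the median correction is +18.1 kcal/mol, four in five from +16.1 kcal/mol to +19.7 kcal/mol; where no class is known, add 18.1 kcal/mol to the electronic reaction energy and keep a margin of 2.0 kcal/mol. The margin is too narrow for some kinds of joining, though, whose correction is only about 15 kcal/mol. Set apart as this class, 262 counted steps show a median correction of +19.4 kcal/mol, with +18.3 kcal/mol to +20.3 kcal/mol for four in five; this step's own correction lies inside that range. The class's rule gives a further step's reaction energy in free energy as its electronic reaction energy plus 19.4 kcal/mol, give or take 1.1 kcal/mol (how far that range reaches from its median); it is the correction's spread that the margin measures: how accurate the reaction energy is at this level is another matter. Here the rule by the count of molecules yields -45.5 kcal/mol and the calculation -44.5 kcal/mol: a gap of 1.0 kcal/mol, inside that rule's margin of 2.0 kcal/mol. The class's rule, worked likewise: -63.6 kcal/mol plus 19.4 kcal/mol gives -44.2 kcal/mol, 0.3 kcal/mol from the computed -44.5 kcal/mol, inside the class's margin of 1.1 kcal/mol; of the two the class's rule lands nearer.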